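The forecaster's first thought on seeing the structures went to the charged partners, which it expected to lie as a tight ion pair in the gas phase. The step under discussion is `C[C@@H]1O[C@H](OCC#Cc2c(-c3ccccc3)oc3ccccc23)CC[C@H]1[OH:8].CN(C)c1cc[n+:2]([C:5](C)=O)cc1.CC(C)C(=O)[O-:3]>>C[C@@H]1O[C@H](OCC#Cc2c(-c3ccccc3)oc3ccccc23)CC[C@H]1[O:8][C:5](C)=O.CC(C)C(=O)[OH:3].CN(C)c1cc[n:2]cc1`. The step is an acyl transfer from an acyl pyridinium ion to an alcohol, with a carboxylate taking the proton. The forecaster was given the drawings, the bonds that change, the method and the questions, but no number.

The substrate has a six-membered ring with one oxygen among its atoms. A methyl group stands on one ring carbon, and a neighbouring ring carbon bears the hydroxyl group O8-H8. In the acetyl dimethylaminopyridinium, the acetyl carbon C5 sits on the ring nitrogen N2, which carries the formal positive charge. The isobutyrate brings the negative charge on its carboxylate group, and O3 is the oxygen that reacts. On the right of the arrow, O8-C5 and H8-O3 are new bonds, while C5-N2 and O8-H8 are lost.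

The forecaster reasoned that a bare carboxylate would be a very strong base in the gas phase. It expected H8 in the transition state to sit closer to O3 than to O8. The forecaster argued that alkoxide character on O8 would drive the attack on C5. It expected O8-C5 at the saddle to be clearly longer than a finished single bond, with C5 pyramidalising. The barrier should pay for partly losing the ion-pair contact and for distorting the acetyl group. The forecaster reasoned that strong general-base assistance would offset that cost.

OrbMol v2 (a neural network potential) provided structures and energies. The potential approximates ωB97M-V with def2-TZVPD. A small network taught on similar steps at the potential's target DFT level corrected the electronic energies. Gas-phase electronic energy is meant, counted from the reactant-side minimum; at the start of the path the molecules lie together as a single complex. The step as drawn has a -18.2 kcal/mol reaction energy, between the path's two minima, with the products still together as one complex. Between the reactants and the products, the calculation shows a 10.4 kcal/mol barrier. The blind guess of 11.0 kcal/mol for the barrier ended up 0.6 kcal/mol too high. One arrangement and conformer of the partners was followed, and a lower one may exist.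

On the breaking side, the optimised structures have C5-N2 of length 1.46 Å at the start of the path and C5-N2 measuring 1.54 Å in the transition state. The hydroxyl group shows O8-H8 of length 0.99 Å at the start of the path and O8-H8 measuring 1.23 Å at the transition state. Bond orders are of Wiberg's kind, computed with GFN2-xTB. On that measure the breaking bonds carry a bond order of 0.80 for C5-N2 at the transition state and a bond order of 0.38 for O8-H8. The forming bonds carry a bond order of 0.38 for O8-C5 and a bond order of 0.45 for H8-O3.

The new bond to the acetyl carbon comes out with O8-C5 of length 1.36 Å at the path's product end and O8-C5 measuring 1.89 Å at the transition state. For that distance, the guess of 1.75 Å for O8-C5 was 0.14 Å too short. The new bond to the proton appears with an H8-O3 separation of 0.98 Å at the path's product end and H8-O3 measuring 1.19 Å in the transition structure. The guess of 1.15 Å for H8-O3 came out 0.04 Å too short. Zero-point energy is missing from the electronic energies, and a hydrogen moves in this step. The path ends with the pyridine off the carbon, and a shallow adduct in between cannot be ruled out at the reference level.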